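I look at the drawing first: `C/[C:2](C1OCCO1)=[S+:8]\[O-:7].[CH2:5]=[CH2:3]>>C[C@:2]1(C2OCCO2)[S:8][O:7][CH2:3][CH2:5]1`. C2 carries a methyl group and a five-membered ring with two oxygens, joined through the ring carbon between those oxygens. C2 is double-bonded to S8, which bears a positive charge. S8 holds O7, which bears a negative charge. The other partner is ethylene, and C3 and C5 carry only hydrogens. As drawn, from left to right, this step is a 1,3-dipolar cycloaddition of a sulfine (a thiocarbonyl oxide) to an alkene. C2-C5 forms. O7-C3 forms. C5-C3 drops to a single bond. C2-S8 drops to a single bond. The new ring holds C2, S8, O7, C3 and C5, five atoms.

Now the height of the climb. The forecaster reasoned that the methyl and acetal groups would encumber the approach to C2. It reasoned that ethylene had no donor or acceptor to lower the gap. The forecaster judged the sulfine to be a fairly stabilised dipole. The barrier should then lie above that of a strongly matched cycloaddition. For the whole step, the forecaster reasoned that two new sigma bonds would outweigh the two lost pi bonds. It expected the weak sulfur-oxygen single bond and the delocalised sulfine to temper that gain. The step should still be clearly downhill.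

I need energies now. What follows is electronic energy at ωB97M-V/def2-TZVP on geometries from B3LYP-D3(BJ)/def2-SVP in the gas phase wherever nothing else is named, with each barrier counted from the separated molecules. The calculation gives a 23.6 kcal/mol barrier in electronic energy above the separated molecules at ωB97M-V/def2-TZVP//B3LYP-D3(BJ)/def2-SVP in the gas phase. On the height of the climb, the blind forecast of 21.0 kcal/mol for the barrier in electronic energy above the separated molecules at ωB97M-V/def2-TZVP//B3LYP-D3(BJ)/def2-SVP in the gas phase was 2.6 kcal/mol too low.

Next, the zero. A second count yields a 27.1 kcal/mol barrier in electronic energy above the complex of the two partners at ωB97M-V/def2-TZVP//B3LYP-D3(BJ)/def2-SVP in the gas phase. How far apart do the two zeros lie? Counted from the complex of the two partners the barrier in electronic energy at B3LYP-D3(BJ)/def2-SVP in the gas phase is 5.9 kcal/mol higher than counted from the separated molecules. The depth of the complex is no sharp number here: in a double-zeta basis close partners borrow each other's basis functions, and that lowers both the complex and the transition state by a few kcal/mol against the separated molecules.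

Now I keep the structures and change the method. Keeping the structures of the saddle point and of the minima on both sides as B3LYP-D3(BJ)/def2-SVP gave them, the barrier in electronic energy above the separated molecules in the gas phase is 13.0 kcal/mol at B3LYP-D3(BJ)/def2-SVP, 12.9 kcal/mol at B3LYP-D3(BJ)/6-31G(d), 12.7 kcal/mol at PBE0-D3(BJ)/def2-SVP, 20.5 kcal/mol at ωB97X-D/6-311+G(d,p) and 23.6 kcal/mol at ωB97M-V/def2-TZVP. I take the shifts one at a time. For the first, set against B3LYP-D3(BJ)/def2-SVP, B3LYP-D3(BJ)/6-31G(d)//B3LYP-D3(BJ)/def2-SVP moves the barrier, counted from the separated molecules, by 0.1 kcal/mol, which counts as about the same, both in electronic energy in the gas phase. For the second, set against B3LYP-D3(BJ)/def2-SVP, PBE0-D3(BJ)/def2-SVP//B3LYP-D3(BJ)/def2-SVP moves the barrier, counted from the separated molecules, by 0.3 kcal/mol, which counts as about the same, both in electronic energy in the gas phase. For the third, set against B3LYP-D3(BJ)/def2-SVP, ωB97X-D/6-311+G(d,p)//B3LYP-D3(BJ)/def2-SVP raises the barrier, counted from the separated molecules, by 7.5 kcal/mol, both in electronic energy in the gas phase.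

Last comes the medium, one continuum at a time. First, going from the gas phase to a conductor-like polarizable continuum model of acetonitrile at B3LYP-D3(BJ)/def2-SVP, in electronic energy, raises the barrier, counted from the separated molecules, by 1.6 kcal/mol. Next, going from the gas phase to the SMD (solvation model based on density) continuum model of acetonitrile at B3LYP-D3(BJ)/def2-SVP, in electronic energy, moves the barrier, counted from the separated molecules, by 0.9 kcal/mol, which counts as about the same. Then, going from the gas phase to a conductor-like polarizable continuum model of toluene at B3LYP-D3(BJ)/def2-SVP, in electronic energy, moves the barrier, counted from the separated molecules, by 0.9 kcal/mol, which counts as about the same. Finally, going from the gas phase to the SMD (solvation model based on density) continuum model of toluene at B3LYP-D3(BJ)/def2-SVP, in electronic energy, moves the barrier, counted from the separated molecules, by 0.6 kcal/mol, which counts as about the same.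

Where does the step lead? I read a reaction energy of -33.0 kcal/mol in electronic energy between the minima at the two ends of the path at ωB97M-V/def2-TZVP//B3LYP-D3(BJ)/def2-SVP in the gas phase. I also read a reaction energy of -38.9 kcal/mol in electronic energy between the minima at the two ends of the path at B3LYP-D3(BJ)/def2-SVP in the gas phase. The calculation has a reaction energy of -36.5 kcal/mol in electronic energy between the separate, relaxed molecules of the two sides at ωB97M-V/def2-TZVP//B3LYP-D3(BJ)/def2-SVP in the gas phase. The blind forecast of -30.0 kcal/mol for the reaction energy in electronic energy between the separate, relaxed molecules of the two sides at ωB97M-V/def2-TZVP//B3LYP-D3(BJ)/def2-SVP in the gas phase was 6.5 kcal/mol too high.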